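How far along its path does the saddle point of this step lie, and where does that stand among steps of its kind?

Let us begin at the reactant end of the path, before any bond has started to change. The reaction as drawn is `COC[C:7](=[O:6])[N:8](C)[SiH:4](C)C>>COC/[C:7]([O:6][SiH:4](C)C)=[N:8]\C`. The step drawn here, read from left to right, is a 1,3-shift of a silyl group from nitrogen to oxygen.

Read the left side atom by atom. The molecule is an amide, and C7 is its carbonyl carbon. C7 carries a double bond to O6, a single bond to N8 and a methoxymethyl group, which is a methylene carbon joined to the oxygen of a methoxy group. N8 is the amide nitrogen, and it carries three single bonds: to C7, to a methyl group and to Si4. Si4 is a silicon that bears, besides N8, two methyl groups and one hydrogen. O6 has C7 as its one neighbour on this side.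

Now read the right side. Si4 still bears its two methyl groups and its hydrogen, and its fourth bond now runs to O6. O6 stands between C7 and Si4. N8 keeps its methyl group and is joined to C7 by a double bond. C7 keeps the methoxymethyl group. The product is a silyl imidate.

Four bonds change between these two structures, all in the same step. Si4-O6 forms. Si4-N8 breaks. N8-C7 rises to a double bond. C7-O6 drops to a single bond. The chain of atoms N8, C7 and O6 stays connected on both sides of the arrow, and Si4 moves from one end of that chain to the other. The methoxymethyl group on C7, the methyl group on N8, and the two methyl groups and the hydrogen on Si4 all stand on both sides as well, and none of their bonds changes as drawn.

Where, then, between these two structures does the saddle point lie, and how far have Si4-O6 and Si4-N8 come when the path reaches it?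

Counted from the minimum at the reactant end of the path, the energies are electronic, at B3LYP-D3(BJ)/def2-SVP in the gas phase; how far a bond has come is measured by the share made of its change in Wiberg bond order from end to end of the path. 15.6 kcal/mol up to the saddle point, +4.2 kcal/mol from end to end of the path. The saddle point in numbers: Si4-O6 1.99 Å (bond order 0.41) and Si4-N8 2.02 Å (bond order 0.46). On the mean the two forming and breaking bonds have come 48% of their way at the saddle point; the 46 steps of its class computed alike show a median of 51%, eight of ten between 48% and 55%: this step lies at the lower edge of that span. Cut in two at their median reaction energy, +9.2 kcal/mol, these steps part so: the less uphill half has its saddle points at a median of 49%, the other half at 53%: in this class the bonds have come less far at the saddle points of the less uphill steps; this step is of the less uphill half. Three classes, computed alike and ordered by their median reaction energies, each with that median and, behind it, the median of how far the bonds have come at its saddle points: a 1,3-dipolar cycloaddition of an azide to an alkyne, 145 steps: -66.6 kcal/mol, 22%; a 1,3-dipolar cycloaddition of a diazo compound to an alkene, 657 steps: -23.3 kcal/mol, 34%; this step's class, 46 steps: +9.2 kcal/mol, 51%. At the more reliable ωB97M-V/def2-TZVP the median reaction energy for the 1,3-dipolar cycloaddition of a diazo compound to an alkene would be about -31 kcal/mol in place of -23.3 kcal/mol.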